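How does `COC(=O)CC#[N+][S-]` add to `C=COC(=O)OC`, and which end of the double bond goes to which atom?

Start with what is drawn, beginning with the labelled form `COC(=O)C[C:4]#[N+:3][S-:5]`. A methylene carrying a methyl ester group sits on C4, C4 is triple-bonded to N3, N3 has the formal plus charge, and S5 has the formal minus charge and ends the chain. Now look at `COC(=O)O[CH:8]=[CH2:2]`. Its double bond joins C8 and C2. C8 carries one hydrogen and the oxygen of the methyl carbonate group, while C2 is a bare methylene end.

The reacting ends are C4 and S5 on one side, C8 and C2 on the other, so they can pair up in two ways. On the substituted carbon at carbon path, C4 bonds to C8 and S5 bonds to C2: `COC(=O)C[C:4]#[N+:3][S-:5].COC(=O)O[CH:8]=[CH2:2]>>COC(=O)C[C:4]1=[N:3][S:5][CH2:2][C@H:8]1OC(=O)OC`. On the substituted carbon at sulfur path the pairing is swapped, with C4 bonding to C2 and S5 bonding to C8: `COC(=O)C[C:4]#[N+:3][S-:5].COC(=O)O[CH:8]=[CH2:2]>>COC(=O)C[C:4]1=[N:3][S:5][C@@H:8](OC(=O)OC)[CH2:2]1`. Each path forms two bonds. In each, the bond between C8 and C2 drops to a single bond, and C4-N3, a triple bond as drawn, is a double bond in the product. Both products hold a five-membered ring. The carbonate group stands on the ring carbon next to C4 in `COC(=O)C[C:4]1=[N:3][S:5][CH2:2][C@H:8]1OC(=O)OC` and on the ring carbon next to S5 in `COC(=O)CC1=NS[C@@H](OC(=O)OC)C1`.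

Two questions are open. How far have the new bonds come at each transition state? And how high is each barrier, counted from the same starting molecules?

Take the substituted carbon at carbon path. Here C4 has to reach C8, the carbon bearing the carbonate oxygen, and S5 has to reach the methylene end C2. The saddle point shows C4-C8 at 2.22 Å and S5-C2 at 2.68 Å at the transition state of the substituted carbon at carbon path. Bond orders are Wiberg bond orders in the IAO basis, at B3LYP-D3(BJ)/def2-SVP. In these terms, the two forming bonds have made 31% of their change in bond order on average at the transition state of the substituted carbon at carbon path.

Now the substituted carbon at sulfur path. This time C4 has to reach the methylene end C2, and S5 has to reach C8. The optimised saddle point has C4-C2 at 2.20 Å and S5-C8 at 2.84 Å at the transition state of the substituted carbon at sulfur path. Here, the two forming bonds have made 26% of their change in bond order on average.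

Next come the energies. Barriers are counted from the separated molecules; unless something else is named they are given in electronic energy, in the gas phase, at ωB97M-V/def2-TZVP//B3LYP-D3(BJ)/def2-SVP. In the calculation, the barrier in electronic energy above the separated molecules at ωB97M-V/def2-TZVP//B3LYP-D3(BJ)/def2-SVP in the gas phase on the substituted carbon at sulfur path, 7.2 kcal/mol, and that on the substituted carbon at carbon path, 7.5 kcal/mol, are about the same. How wide is the gap between these two? Put as a single figure, the barrier in electronic energy above the separated molecules at ωB97M-V/def2-TZVP//B3LYP-D3(BJ)/def2-SVP in the gas phase of the substituted carbon at carbon path and that of the substituted carbon at sulfur path lie 0.3 kcal/mol apart, which counts as about the same. Where does that leave the fork? The substituted carbon at sulfur path and the substituted carbon at carbon path lie too close to name a winner. Turning to the two rings as products, the reaction energy in electronic energy between the separate, relaxed molecules of the two sides at ωB97M-V/def2-TZVP//B3LYP-D3(BJ)/def2-SVP in the gas phase on the substituted carbon at carbon path, -54.5 kcal/mol, is higher than that on the substituted carbon at sulfur path, -55.9 kcal/mol.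

What about the transition states themselves? Setting the progress of the bonds side by side, the mean share of their change in bond order that the two forming bonds have made at the transition state of the substituted carbon at sulfur path, 26%, and that at the transition state of the substituted carbon at carbon path, 31%, are about the same. How evenly do the two new bonds advance on each path? Here the calculation has it that the synchronicity at the transition state of the substituted carbon at carbon path, 0.99, is larger than that at the transition state of the substituted carbon at sulfur path, 0.88. Does one bond run ahead of the other on the substituted carbon at carbon path? For that structure, at the transition state of the substituted carbon at carbon path, C4-C8 and S5-C2 are about equally far along. And where do the saddle points stand along their paths? Computed for both, the transition state is early in both paths.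

One last look at the barriers, this time with the method that produced the geometries: the barrier in electronic energy above the separated molecules at B3LYP-D3(BJ)/def2-SVP in the gas phase on the substituted carbon at sulfur path, 0.9 kcal/mol, and that on the substituted carbon at carbon path, 1.0 kcal/mol, are about the same.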